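Take the reaction as it stands on the board: `C[C:10]1=[CH:9][C@@H:8]2[C:4](=O)[O:3][C@H:1]1[CH:11]=[C:5]2c1ncco1>>C[c:10]1[cH:9][cH:8][c:5](-c2ncco2)[cH:11][cH:1]1.O=[C:4]=[O:3]`. What sits on or next to the reacting atoms? Begin at C8, a bridgehead carbon that carries one hydrogen. Its neighbours are the carbonyl carbon C4, the ring carbon C9 and the ring carbon C5, and C5 bears an oxazole ring, joined through the oxazole carbon that stands between its nitrogen and its oxygen. Now go to the other bridgehead, C1. It too carries one hydrogen, and its neighbours are the ring oxygen O3, C11 and C10, and C10 bears the methyl group. C9 and C11 each carry one hydrogen. So the two substituents on the carbon skeleton stand on C5 and C10, one beside each bridgehead, while C4 and O3 make up the lactone bridge between the bridgeheads, with C4 also holding the carbonyl oxygen.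

The step drawn here, read from left to right, is a retro-Diels-Alder loss of carbon dioxide from the bicyclic adduct of a 2-pyrone and an alkyne.

What does that ask of the atoms you have just read? Two bonds break, C8-C4 and C1-O3, and no bond forms between atoms that were apart. Which atoms leave? C4 and O3 go off as carbon dioxide, with the carbonyl oxygen still on C4, and O3-C4, drawn single in the reactant, rises to a double bond. And what stays behind? The six carbons C1, C5, C8, C9, C10 and C11 already form a six-membered ring in the reactant, and they end as the benzene ring of `C[c:10]1[cH:9][cH:8][c:5](-c2ncco2)[cH:11][cH:1]1`. In the reactant that ring holds two double bonds, C9-C10 and C5-C11, and each bridgehead has four single bonds. In the product, C8-C9, C8-C5, C10-C1 and C1-C11 gain double-bond character, while C9-C10 and C5-C11 cease to be plain double bonds. C5 keeps the oxazole ring, C10 keeps the methyl group, and the two stand opposite each other across the new benzene ring. So how far have C8-C4 and C1-O3 come at the saddle point, and where does this step stand among its like?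

A bond's progress is the share made of its change in Wiberg bond order from end to end of the path; the energies, electronic, in the gas phase, at B3LYP-D3(BJ)/def2-SVP, count from the minimum at the reactant end of the path. This step's barrier is 14.7 kcal/mol and its reaction energy -51.8 kcal/mol. The saddle point has C8-C4 at 1.73 Å (bond order 0.67) and C1-O3 at 1.94 Å (bond order 0.44). 38%: so far, on the mean, the two breaking bonds have come at the saddle point; over 372 steps of the class, computed alike, the median is 39%, and the middle eight tenths run from 36% to 41%: this step lies inside that span. Halved at the median of their reaction energies, -53.4 kcal/mol, these steps show a median of 39% at the saddle points of the more downhill half and of 39% in the other half: within a point of each other: in this class the two halves do not part; this step is of the less downhill half. Three classes, computed alike and ordered by their median reaction energies, each with that median and, behind it, the median of how far the bonds have come at its saddle points: this step's class, 372 steps: -53.4 kcal/mol, 39%; a Wolff rearrangement, 106 steps: -23.2 kcal/mol, 40%; a ring opening of an aziridine to an azomethine ylide, 51 steps: -1.2 kcal/mol, 58%. In 0 of every 100 steps of this step's class the bond that stands in C8-C4's place is further along at the saddle point than the one in C1-O3's, in 83 the other way round; in 17 the two are level or no call can be made; in this step C1-O3 is the further along. Eight of ten or more of the steps of this step's class keep within 3 points of its median; allow for as much on a next step of the class. At the more reliable ωB97M-V/def2-TZVP the median reaction energy for the Wolff rearrangement would be about -33 kcal/mol in place of -23.2 kcal/mol. At ωB97M-V/def2-TZVP the median reaction energy for the ring opening of an aziridine to an azomethine ylide would be about +7 kcal/mol in place of -1.2 kcal/mol, so over half of the steps counted for it are uphill, not downhill.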